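Which groups sit on the reacting atoms of `C[C:2](C/[C:3](N)=[CH:6]\N)=[O:4]>>C[C@@:2]12C[C@:3]1(N)[C@H:6](N)[O:4]2`? A methyl group and a methylene carbon flank the carbonyl carbon C2, and that methylene carbon links C2 to C3. C3 carries an amino group, and C6 carries another amino group and one hydrogen. O4 is the carbonyl oxygen. A carbon-carbon bond forms, a carbon-oxygen bond forms, a carbon-carbon double bond becomes a single bond and a carbon-oxygen double bond becomes a single bond: this step and the other members of its class, steps that start from one molecule, taken from a public data set and computed anew, share this pattern of bonds. In the steps of one class the same bonds change and the same ones share an atom; the members have at most 9 non-hydrogen atoms.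

What kind of molecule is the reactant? It is an open chain of five carbons, with a ketone at C2 and, one methylene carbon along, a carbon-carbon double bond between C3 and C6 that has an amino group at each end.

Which bonds change, and between which atoms? C2-C3 forms, joining the carbonyl carbon to the inner alkene carbon. C6-O4 forms, joining the outer alkene carbon to the carbonyl oxygen. C3-C6 drops to a single bond, and C2-O4 drops to a single bond.

What is new in the product? It has two rings that share the C2-C3 bond: a three-membered ring closed through the methylene carbon, and a four-membered ring that holds C6 and O4. O4 is now an ether oxygen bridging C2 and C6. C6 bears oxygen beside its amino group and hydrogen, and C3 bears its amino group at the fusion of the rings.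

Barriers from the minimum at the reactant end of the path, in electronic energy, in the gas phase, on geometries optimised at B3LYP-D3(BJ)/def2-SVP. Between M06-2X/def2-TZVP and ωB97M-V/def2-TZVP this step's barrier moves by -0.8 kcal/mol: from 62.4 kcal/mol to 61.6 kcal/mol. Eight of ten of the 118 steps of its class computed alike show a move between -2.7 kcal/mol and -0.7 kcal/mol, with a median of -1.8 kcal/mol: this step lies inside that span. For a next step of this class computed alike: add the class's median to the barrier at M06-2X/def2-TZVP and allow for 1.1 kcal/mol: in eight of ten or more of these steps the sum lay that near the barrier at ωB97M-V/def2-TZVP. This step's own barriers, 62.4 kcal/mol at M06-2X/def2-TZVP and 61.6 kcal/mol at ωB97M-V/def2-TZVP, differ by 0.8 kcal/mol; with the median added the sum reads 60.6 kcal/mol and misses by 1.0 kcal/mol: within the allowance; here the barrier at M06-2X/def2-TZVP taken as it is lies nearer than the sum. This step belongs to the 118 steps counted.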